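`c1c(c(c(Cl)cc1)-c1c2c(cc[n+]1[O-])c(-c1c(cc(cc1)F)F)[cH:7][c:6]([CH:3]1[CH2:2][CH2:5][NH:1][CH2:9][CH2:4]1)n2)Cl`

Start with the rings: a fused aromatic pair forms the core, each member holding a ring nitrogen, and the member whose nitrogen carries oxygen also bears a dichlorophenyl ring on a single bond, while its partner bears a difluorophenyl ring and, through C6-C3, a piperidine ring. You asked what it takes to move that piperidine ring, and here is the molecule: `c1c(c(c(Cl)cc1)-c1c2c(cc[n+]1[O-])c(-c1c(cc(cc1)F)F)[cH:7][c:6]([CH:3]1[CH2:2][CH2:5][NH:1][CH2:9][CH2:4]1)n2)Cl`. The moving part is the piperidine ring itself, C2-C5-N1-C9-C4-C3, with H1 on N1 and the aromatic core on C3. The step is a piperidine ring leaving its chair. In the chair, H1 on N1 is axial and C6 on C3 is axial. The path starts from this chair, which need not be the lower one. Coordinates and energies were taken from a neural network potential named OrbMol v2.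

The forecaster, given only the drawing and the motion, took this chair for the less favourable one, because the aromatic ring on C6 pressed against the axial hydrogens on C5 and C9. H1 was judged to add little, and with no charged or hydrogen-bonding partner within reach of the ring, no special stabilisation looked at risk. The forecaster then began from what a bare saturated ring needs to invert and let the nitrogen soften the torsions a little, which brought the barrier and the boat-like minimum down. The strained start lifted the reference level as well, since C6 was expected to slide toward a pseudo-equatorial place as the ring twisted and to shed much of its axial penalty. That relief was counted in full at the end of the step and only in part at the barrier. A twist form was thought able to avoid the flagpole meeting of H1 and C6 that a true boat across N1 and C3 was mistakenly supposed to suffer (H1 and C6 are trans, so they cannot both be flagpoles unless N1 inverts), and the two distant aryl groups and the nitrogen oxide were set aside as spectators.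

Now for what the calculation found. The ring starts as a chair and finishes as a boat-like form. The ring's puckering amplitude is 0.53 Å in the chair, 0.58 Å at the top and 0.79 Å in the boat-like form. The angle sum at N1 reads 349° at the top, against about 330° in the chair and about 335° in the boat-like form. Energies are gas-phase electronic energy, counted from the first minimum. The climb out of the chair meets a barrier of 10.4 kcal/mol. The path was followed from a single initial conformer. The guess for the barrier, 8.8 kcal/mol, ended up 1.6 kcal/mol too low. The end lies 6.1 kcal/mol above the start. For end minus start the guess came to 3.5 kcal/mol, 2.6 kcal/mol too low. The boat-like form then faces a barrier of 4.3 kcal/mol for the way back. The potential imitates ωB97M-V with def2-TZVPD. Along the path, the group joined through C6-C3 turns as well. This is the first leg of a ring inversion; the way on to the other chair was not computed.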